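Look at the two molecules as they are drawn, `CC[N+:3](=[CH2:9])[O-:8]` and `CC(=O)[C:6]#[CH:7]`. In the first, N3 carries a formal positive charge and an ethyl group, it is double-bonded to the methylene carbon C9, and it holds O8, which carries the formal negative charge. In the second, C6 and C7 share a triple bond. What sits on them? C6 bears the acetyl group, and C7 has nothing but a hydrogen.

Now the product, `CC[N:3]1[CH2:9][C:6](C(C)=O)=[CH:7][O:8]1`. Which atoms have become neighbours? C9 is now attached to C6, the carbon with the acetyl group, and O8 is attached to C7. Two bonds form: C9-C6 is a new bond, and O8-C7 is a new bond. C9-N3 drops to a single bond, and C6-C7, drawn triple at the start, is drawn double in the product. The product is a ring of five members.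

At the saddle point the reacting atoms C9, N3, O8, C7 and C6 form a ring of five atoms. You need one convention before any energy appears: energies are given in electronic energy at B3LYP-D3(BJ)/def2-SVP in the gas phase, unless something else is named, and a barrier is counted from the separated molecules. The saddle point and the minima on both sides were optimised at that level, and every other level below is a single point on those structures.

How high is the barrier, and how does the value differ with the level you name beside it? At the geometry's own level the optimised structures yield a barrier in electronic energy above the separated molecules at B3LYP-D3(BJ)/def2-SVP in the gas phase that comes to 1.7 kcal/mol. The same structures lead to a reaction energy of -58.2 kcal/mol in electronic energy between the separate, relaxed molecules of the two sides at B3LYP-D3(BJ)/def2-SVP in the gas phase.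

Keep the name of the method and take the other basis set. What comes out? You get a barrier in electronic energy above the separated molecules at B3LYP-D3(BJ)/def2-TZVP//B3LYP-D3(BJ)/def2-SVP in the gas phase that comes to 6.7 kcal/mol. Put beside the starting value, set against B3LYP-D3(BJ)/def2-SVP, B3LYP-D3(BJ)/def2-TZVP//B3LYP-D3(BJ)/def2-SVP raises the barrier, counted from the separated molecules, by 4.9 kcal/mol, both in electronic energy in the gas phase.

Next in line is a level that shares the basis set of the geometry. Here the calculation finds a barrier in electronic energy above the separated molecules at PBE0-D3(BJ)/def2-SVP//B3LYP-D3(BJ)/def2-SVP in the gas phase that comes to 0.1 kcal/mol. As for the shift, set against B3LYP-D3(BJ)/def2-SVP, PBE0-D3(BJ)/def2-SVP//B3LYP-D3(BJ)/def2-SVP lowers the barrier, counted from the separated molecules, by 1.7 kcal/mol, both in electronic energy in the gas phase.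

Then come two levels that share one name and differ in basis set. For the first of the pair, set against B3LYP-D3(BJ)/def2-SVP, ωB97X-D/def2-SVP//B3LYP-D3(BJ)/def2-SVP raises the barrier, counted from the separated molecules, by 2.4 kcal/mol, both in electronic energy in the gas phase. For the second, set against B3LYP-D3(BJ)/def2-SVP, ωB97X-D/def2-TZVP//B3LYP-D3(BJ)/def2-SVP raises the barrier, counted from the separated molecules, by 7.1 kcal/mol, both in electronic energy in the gas phase.

One level remains. Its single points amount to a barrier in electronic energy above the separated molecules at M06-2X/6-311+G(d,p)//B3LYP-D3(BJ)/def2-SVP in the gas phase that comes to 6.2 kcal/mol. And the shift? In this case, set against B3LYP-D3(BJ)/def2-SVP, M06-2X/6-311+G(d,p)//B3LYP-D3(BJ)/def2-SVP raises the barrier, counted from the separated molecules, by 4.5 kcal/mol, both in electronic energy in the gas phase.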